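`C/[CH:5]=[CH:8]/[CH2:7][SiH2:1]c1cccc(Cl)c1`

Two bonds carry this step, Si1-C5 and Si1-C7, so we put the reaction on the board as drawn: `C/[CH:5]=[CH:8]/[CH2:7][SiH2:1]c1cccc(Cl)c1>>C[C@@H:5]([CH:8]=[CH2:7])[SiH2:1]c1cccc(Cl)c1`. Si1-C5 forms and Si1-C7 breaks. As drawn, from left to right, this step is a 1,3-silyl shift of an allylsilane.

Let us read the two structures slowly. On the left, silicon hangs on C7, a methylene end, and the double bond runs between C5 and C8, with a methyl group on C5. On the right, silicon hangs on C5, which keeps its methyl group. In the same step, C7-C8 rises to a double bond and C8-C5 drops to a single bond. The chlorinated aryl ring and the two hydrogens on silicon are drawn alike on both sides.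

So what do we ask? How high is the saddle point between these structures? From which minimum do we count it? What do other levels give on the same geometries, and what does a continuum medium do? Where does the step end?

We agree on a convention: barriers are counted from the reactant at its lowest located minimum; unless something else is named they are given in electronic energy, in the gas phase, at ωB97M-V/def2-TZVP//B3LYP-D3(BJ)/def2-SVP. On that count, the silyl transfer faces a barrier of 46.1 kcal/mol in electronic energy above the reactant at its lowest located minimum at ωB97M-V/def2-TZVP//B3LYP-D3(BJ)/def2-SVP in the gas phase.

Now the starting point. The path has a minimum at its reactant end, and that is a starting point of its own. For the same saddle point we then write a barrier of 45.5 kcal/mol in electronic energy above the minimum at the reactant end of the path at ωB97M-V/def2-TZVP//B3LYP-D3(BJ)/def2-SVP in the gas phase.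

Next we hold the structures and change the level. Keeping the structures of the saddle point and of the minima on both sides as B3LYP-D3(BJ)/def2-SVP gave them, the barrier in electronic energy above the reactant at its lowest located minimum in the gas phase is 49.5 kcal/mol at B3LYP-D3(BJ)/def2-SVP, 48.3 kcal/mol at B3LYP-D3(BJ)/6-31G(d), 43.5 kcal/mol at PBE0-D3(BJ)/def2-TZVP, 47.2 kcal/mol at ωB97X-D/def2-TZVP and 46.1 kcal/mol at ωB97M-V/def2-TZVP.

We take the shifts one at a time. To begin, set against B3LYP-D3(BJ)/def2-SVP, B3LYP-D3(BJ)/6-31G(d)//B3LYP-D3(BJ)/def2-SVP lowers the barrier, counted from the reactant at its lowest located minimum, by 1.2 kcal/mol, both in electronic energy in the gas phase. Next on the board, set against B3LYP-D3(BJ)/def2-SVP, PBE0-D3(BJ)/def2-TZVP//B3LYP-D3(BJ)/def2-SVP lowers the barrier, counted from the reactant at its lowest located minimum, by 6.0 kcal/mol, both in electronic energy in the gas phase. And the third entry: set against B3LYP-D3(BJ)/def2-SVP, ωB97X-D/def2-TZVP//B3LYP-D3(BJ)/def2-SVP lowers the barrier, counted from the reactant at its lowest located minimum, by 2.3 kcal/mol, both in electronic energy in the gas phase.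

Does a continuum around the molecule move the climb? Going from the gas phase to a conductor-like polarizable continuum model of acetonitrile at B3LYP-D3(BJ)/def2-SVP, in electronic energy, moves the barrier, counted from the reactant at its lowest located minimum, by 0.5 kcal/mol, which counts as about the same, and going from the gas phase to the SMD (solvation model based on density) continuum model of acetonitrile at B3LYP-D3(BJ)/def2-SVP, in electronic energy, moves the barrier, counted from the reactant at its lowest located minimum, by 0.5 kcal/mol, which counts as about the same. Turning to the second solvent, going from the gas phase to a conductor-like polarizable continuum model of toluene at B3LYP-D3(BJ)/def2-SVP, in electronic energy, moves the barrier, counted from the reactant at its lowest located minimum, by 0.3 kcal/mol, which counts as about the same, and going from the gas phase to the SMD (solvation model based on density) continuum model of toluene at B3LYP-D3(BJ)/def2-SVP, in electronic energy, moves the barrier, counted from the reactant at its lowest located minimum, by 0.2 kcal/mol, which counts as about the same.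

Where does the step lead? The path has a 3.3 kcal/mol reaction energy in electronic energy between the minima at the two ends of the path at B3LYP-D3(BJ)/def2-SVP in the gas phase. We also have a 2.9 kcal/mol reaction energy in electronic energy between the minima at the two ends of the path at ωB97M-V/def2-TZVP//B3LYP-D3(BJ)/def2-SVP in the gas phase.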